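`O=[C:1]=[CH2:9].C[C:6](C)=[C:7]=O>>C[C:6]1(C)[C:1](=O)[CH2:9][C:7]1=O`

`CC[CH:9]=[C:1]=O.C[C:6](C)=[C:7]=O>>CC[CH:9]1[C:1](=O)[C:6](C)(C)[C:7]1=O`

Taken from left to right as drawn, each of the two reactions is a [2+2] cycloaddition of two ketenes to a cyclobutane-1,3-dione.

Start with the part shared by both: the left-hand side of each reaction holds the same ketene, with two methyl groups on C6, a double bond from C6 to C7, and the oxygen on C7. In the hydrogen member, its partner on the left is the parent ketene: C9 carries two hydrogens and is double-bonded to C1, and C1 carries the oxygen. In the ethyl member, the partner has the same C9 and C1 skeleton, but C9 carries one hydrogen and one ethyl group. The right-hand side of each reaction is a single molecule built on a four-membered ring with two ketone groups. Two bonds are new there: C9-C7 and C1-C6. Meanwhile C9-C1 drops to a single bond, and C6-C7 drops to a single bond. The one group that changes is the one on C9: hydrogen in the hydrogen member, ethyl in the ethyl member. On the left, it sits directly on C9, an atom whose bonds change. On the right, it is still on C9, now the ring carbon between the carbonyl carbons C1 and C7.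

Right-hand side less left-hand side, taken between the separate, relaxed molecules of the two sides: that is either member's reaction energy; structures are not part of the comparison: reactants and products are the gas-phase ones in both media; which member has the lower, that is the more negative, reaction energy is said only for differences above 1.0 kcal/mol; neither the kind of energy nor the level changes: each number is an electronic reaction energy at B3LYP-D3(BJ)/def2-SVP.

For the reaction energy in the gas phase the calculation returns -28.7 kcal/mol for the hydrogen member and -32.1 kcal/mol for the ethyl member; the ethyl member's reaction energy is the lower of the two, by 3.4 kcal/mol.

In a conductor-like polarizable continuum model of toluene the reaction energy of the hydrogen member is -30.1 kcal/mol and that of the ethyl member -33.4 kcal/mol; the two differ by 3.3 kcal/mol, with the ethyl member the lower.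

Run the ethyl member's reaction forwards and the hydrogen member's backwards, on paper: the energy of that exchange is the ethyl member's reaction energy less the hydrogen member's.

The hydrogen member's reaction energy shifts by -1.4 kcal/mol between the gas phase and the conductor-like model of toluene; the ethyl member's shifts by -1.3 kcal/mol; the difference was -3.4 kcal/mol and becomes -3.3 kcal/mol: a change of 0.1 kcal/mol.

For 31 counted pairs from 32 reactions of the class, by size, reaction energies shift by 1.3 kcal/mol in the median and differences change by 0.1 kcal/mol; eight in ten differences change by no more than 0.2 kcal/mol; ranking is possible in the gas phase for 25 pairs: in the conductor-like model of toluene the ranking comes out the same in 24, opposite in none, too close to call in 1; this pair was itself counted for the class.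

For a pair of the class that was not counted, take the difference in the conductor-like model of toluene to be its value in the gas phase: within 0.2 kcal/mol of that value eight times out of ten; the lower member stays the lower in 24 of 25 pairs that can be ranked; for a single reaction energy the median shift is 1.3 kcal/mol: at least twice a difference's 0.1 kcal/mol; agreement between the two settings is counted; the accuracy of the continuum model is a separate matter.

This pair's own difference changes by 0.1 kcal/mol between the two settings, within the rule's 0.2 kcal/mol; the ranking is the same both times: the ethyl member lies lower in the gas phase and in the conductor-like model of toluene.

How often such an estimate holds was counted on some computed cases of the class; for further cases it may hold less often.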